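`O=C[CH2:7][C:5](=O)[CH3:1]`

As drawn, the methyl group of C1 sits on the ketone carbon C5, and the neighbouring methylene carbon C7, which holds H7, bears the aldehyde group: `O=C[CH2:7][C:5](=O)[CH3:1]>>[CH4:1].O=C[CH:7]=[C:5]=O`. A class here gathers steps in which the same bonds change; in this step a carbon-hydrogen bond forms, a carbon-carbon bond breaks, a carbon-hydrogen bond breaks and a carbon-carbon single bond becomes a double bond; its fellow members are steps that start from one molecule, from two public data sets, recomputed here. Of a structure only the changing bonds, and which of them have an atom in common, decide on membership; 10 non-hydrogen atoms is the largest member's size. The reactant is a beta-keto aldehyde, a four-carbon chain in which C7 stands between two carbonyl carbons. C1 carries three hydrogens, C7 carries two, and C5 carries none. H7 passes from C7 to C1: the C7-H7 bond breaks and the C1-H7 bond forms. In the same step the C1-C5 bond breaks. At the saddle point the reacting atoms C1, H7, C7 and C5 form a ring of four atoms. Two molecules result from the one. C1 is now the carbon of methane, with four hydrogens. The other product is a ketene with a formyl group: C5-C7 is the new double bond, C5 bears that double bond and its oxygen, and C7 bears one hydrogen and the aldehyde group. The geometries come from B3LYP-D3(BJ)/def2-SVP; the barriers, electronic energies in the gas phase, count from the minimum at the reactant end of the path. From M06-2X/def2-TZVP to ωB97M-V/def2-TZVP this step's barrier goes from 83.7 kcal/mol to 85.1 kcal/mol: by +1.4 kcal/mol. Its class, 309 steps computed alike, has a median of +0.2 kcal/mol for that change, with eight of ten from -1.6 kcal/mol to +1.3 kcal/mol: this step lies over the upper end of that span. In the median the class hardly moves, by +0.2 kcal/mol: what matters is the allowance; for a next step of this class computed alike, add the class's median to its barrier at M06-2X/def2-TZVP and allow 1.8 kcal/mol either way for the barrier at ωB97M-V/def2-TZVP: the sum lay that near in eight of ten or more of the steps counted. With nothing added this step's barriers at M06-2X/def2-TZVP and at ωB97M-V/def2-TZVP lie 1.4 kcal/mol apart; once the median is added the distance is 1.2 kcal/mol (the sum: 83.9 kcal/mol): within the allowance; that allowance is the span's longer side from the median: a step can lie beyond the end nearer the median and within the allowance. This step belongs to the 309 steps counted.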